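What sits on the reacting atoms? In `CC(=O)[CH:6]=[N+:4]=[N-:5]`, C6 carries an acetyl group and a hydrogen, and N4 and N5 run on from it. In `CC(C)[C:1]#[CH:3]`, C1 carries an isopropyl group and C3 a hydrogen. Written as one line, the step is `CC(=O)[CH:6]=[N+:4]=[N-:5].CC(C)[C:1]#[CH:3]>>CC(=O)[C@@H:6]1[N:4]=[N:5][CH:3]=[C:1]1C(C)C`. Two bonds form, C6-C1 and N5-C3, and a ring of five atoms closes. C6-N4 drops to a single bond, and C1-C3 drops from a triple to a double bond.

The step drawn here, read from left to right, is a 1,3-dipolar cycloaddition of a diazo compound to an alkyne.

What would you expect from these structures? The forecaster reasoned that the acetyl group would pull electron density from the dipole and leave the carbon end less nucleophilic. It reasoned that this would mismatch the pairing with an alkyne that carries only an alkyl group. The branched isopropyl group next to the forming C6-C1 bond should add a penalty to the barrier. For the reaction energy, the forecaster reasoned that trading two pi bonds for two sigma bonds would release energy. It expected the acetyl group to lose its conjugation with the dipole at a saturated C6. That loss should take back part of the gain.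

How high is the climb? Energies are given in electronic energy at ωB97M-V/def2-TZVP//B3LYP-D3(BJ)/def2-SVP in the gas phase, unless something else is named, and a barrier is counted from the separated molecules. For this step the calculation finds a barrier of 18.9 kcal/mol in electronic energy above the separated molecules at ωB97M-V/def2-TZVP//B3LYP-D3(BJ)/def2-SVP in the gas phase. The blind forecast of 21.0 kcal/mol for the barrier in electronic energy above the separated molecules at ωB97M-V/def2-TZVP//B3LYP-D3(BJ)/def2-SVP in the gas phase lies 2.1 kcal/mol over the calculated value.

Now change the kind of energy, starting from that electronic value. Your next stop is a barrier of 19.8 kcal/mol in electronic energy with zero-point energy above the separated molecules at ωB97M-V/def2-TZVP//B3LYP-D3(BJ)/def2-SVP in the gas phase. After it you reach a barrier of 19.4 kcal/mol in enthalpy above the separated molecules at ωB97M-V/def2-TZVP//B3LYP-D3(BJ)/def2-SVP in the gas phase.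

What is the free energy of activation? It is the reversible work of bringing the separated molecules up to the saddle point, at a given temperature and standard state. Here you meet a barrier of 32.2 kcal/mol in free energy (harmonic, 1 atm) above the separated molecules at ωB97M-V/def2-TZVP//B3LYP-D3(BJ)/def2-SVP in the gas phase. And the low modes? Their treatment gives a barrier of 33.1 kcal/mol in free energy (low modes after Grimme, 1 atm) above the separated molecules at ωB97M-V/def2-TZVP//B3LYP-D3(BJ)/def2-SVP in the gas phase. The standard state gives you a pair, a barrier of 30.3 kcal/mol in free energy (harmonic, 1 M) above the separated molecules at ωB97M-V/def2-TZVP//B3LYP-D3(BJ)/def2-SVP in the gas phase and a barrier of 31.2 kcal/mol in free energy (low modes after Grimme, 1 M) above the separated molecules at ωB97M-V/def2-TZVP//B3LYP-D3(BJ)/def2-SVP in the gas phase.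

And the level of theory? Keeping the structures of the saddle point and of the minima on both sides as B3LYP-D3(BJ)/def2-SVP gave them, the barrier in electronic energy above the separated molecules in the gas phase is 14.5 kcal/mol at B3LYP-D3(BJ)/def2-SVP, 17.9 kcal/mol at B3LYP-D3(BJ)/def2-TZVP, 21.2 kcal/mol at ωB97X-D/def2-TZVP and 18.9 kcal/mol at ωB97M-V/def2-TZVP. Read as a shift, in electronic energy in the gas phase, the change from B3LYP-D3(BJ)/def2-SVP to B3LYP-D3(BJ)/def2-TZVP//B3LYP-D3(BJ)/def2-SVP raises the barrier, counted from the separated molecules, by 3.4 kcal/mol. Likewise, in electronic energy in the gas phase, the change from B3LYP-D3(BJ)/def2-SVP to ωB97X-D/def2-TZVP//B3LYP-D3(BJ)/def2-SVP raises the barrier, counted from the separated molecules, by 6.7 kcal/mol.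

Where does the step lead? Here you find a reaction energy of -41.0 kcal/mol in electronic energy between the minima at the two ends of the path at B3LYP-D3(BJ)/def2-SVP in the gas phase. The path ends on a reaction energy of -44.0 kcal/mol in electronic energy between the minima at the two ends of the path at ωB97M-V/def2-TZVP//B3LYP-D3(BJ)/def2-SVP in the gas phase. The calculation also has a reaction energy of -49.6 kcal/mol in electronic energy between the separate, relaxed molecules of the two sides at ωB97M-V/def2-TZVP//B3LYP-D3(BJ)/def2-SVP in the gas phase. The blind forecast of -42.0 kcal/mol for the reaction energy in electronic energy between the separate, relaxed molecules of the two sides at ωB97M-V/def2-TZVP//B3LYP-D3(BJ)/def2-SVP in the gas phase lies 7.6 kcal/mol over the calculated value.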